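The forecaster could see the two drawn structures, the list of bonds that change, and the name of the method and of the medium. No energy, no distance and no bond order of the calculation was in view. The reactant is `CC[C:8](=[CH2:2])/[CH:1]=[CH:6]\[CH3:4]` and the product is `CC/[C:8]([CH3:2])=[CH:1]/[CH:6]=[CH2:4]`. As drawn, H4 sits on the methyl carbon C4 at one end of a chain of five carbons, C4, C6, C1, C8 and C2. At the other end stands the methylene carbon C2. In the reaction H4-C4 breaks and H4-C2 forms. C4-C6 rises to a double bond, and so does C1-C8. C6-C1 drops to a single bond, and so does C8-C2. The ethyl group on C8 keeps all its bonds.

The forecaster reasoned that the cis arrangement about C6-C1 puts the methyl group on the same side as C2. It reasoned that the hydrogen could then bridge the two end carbons in a cyclic arrangement, with both of its bonds to carbon partly present. The cost of the step was expected to come from the partial breaking of a carbon-hydrogen bond and from the bending of the diene, and it was expected to be softened by delocalisation along the five carbons. The ethyl group was thought to be a spectator. The forecaster judged the two sides to be close in energy, with a slight bias toward the product. From this it inferred that the saddle point should lie near the midpoint of the path. The hydrogen was expected to stand at roughly equal distances from C4 and C2, and the forming bond was expected to be marginally the longer of the two. For the barrier, the forecaster assumed that the value would lie where such shifts in simple dienes usually lie.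

The geometry of the saddle point comes first. The optimised structure has an H4-C2 distance of 1.44 Å at the transition state, against an H4-C2 distance of 1.10 Å at the product end of the path. On this distance, the blind forecast of 1.44 Å for H4-C2 at the transition state was exactly right, which counts as a hit. The departing bond starts from an H4-C4 distance of 1.10 Å at the reactant end of the path, and the saddle point shows an H4-C4 distance of 1.43 Å at the transition state. The forecast of 1.40 Å for H4-C4 was 0.03 Å too short, which counts as a hit.

The next question is how far the bonds have come, and a convention is needed for it: by bond order is meant the Wiberg bond order in the IAO basis, by charge the IAO charge, at B3LYP-D3(BJ)/def2-SVP. The hydrogen is bound to both carbons, with a bond order of 0.46 for H4-C2 at the transition state and a bond order of 0.47 for H4-C4. Along the carbon chain the calculation finds a bond order of 1.38 for C4-C6, a bond order of 1.47 for C6-C1 and a bond order of 1.42 for C1-C8. The chain ends with a bond order of 1.36 for C8-C2. In terms of progress, H4-C2 has made 48% of its change in bond order, and H4-C4 has made 51% of its change in bond order. For the pair, the two forming and breaking bonds have made 50% of their change in bond order on average. The changes are spread over the bonds with a synchronicity of 0.97 at the transition state, and along the path the bonds change in one stage. As to where the saddle point lies on the path, the blind forecast that the transition state would be central holds: the saddle point is central.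

The charge on the migrating atom can be followed as well. The calculation assigns H4 with a charge of 0.14 e at the reactant end of the path and H4 with a charge of 0.15 e at the transition state.

What remains is the energy, and here too a convention applies: unless something else is named, an energy here is an electronic energy at ωB97M-V/def2-TZVP on geometries from B3LYP-D3(BJ)/def2-SVP in the gas phase, and a barrier is counted from the reactant at its lowest located minimum. The two sides of the reaction are separated by a -3.8 kcal/mol reaction energy in electronic energy between the separate, relaxed molecules of the two sides at ωB97M-V/def2-TZVP//B3LYP-D3(BJ)/def2-SVP in the gas phase. The medium was varied on the same geometries: going from the gas phase to the SMD (solvation model based on density) continuum model of toluene at B3LYP-D3(BJ)/def2-SVP, in electronic energy, moves the barrier, counted from the reactant at its lowest located minimum, by 0.1 kcal/mol, which counts as about the same. Likewise, going from the gas phase to the SMD (solvation model based on density) continuum model of acetonitrile at B3LYP-D3(BJ)/def2-SVP, in electronic energy, moves the barrier, counted from the reactant at its lowest located minimum, by 0.1 kcal/mol, which counts as about the same. The method was varied too. One of the other methods yields a 33.8 kcal/mol barrier in electronic energy above the reactant at its lowest located minimum at B3LYP-D3(BJ)/def2-TZVP//B3LYP-D3(BJ)/def2-SVP in the gas phase. Another yields a 35.7 kcal/mol barrier in electronic energy above the reactant at its lowest located minimum at M06-2X/6-31G(d)//B3LYP-D3(BJ)/def2-SVP in the gas phase. The climb from the reactant to the saddle point comes out as a 35.9 kcal/mol barrier in electronic energy above the reactant at its lowest located minimum at ωB97M-V/def2-TZVP//B3LYP-D3(BJ)/def2-SVP in the gas phase. The blind forecast of 34.0 kcal/mol for the barrier in electronic energy above the reactant at its lowest located minimum at ωB97M-V/def2-TZVP//B3LYP-D3(BJ)/def2-SVP in the gas phase was 1.9 kcal/mol too low, which counts as a hit.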